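As drawn, `CO[C:9](=O)[C@:8]1(C)[CH:5]=[CH:7][CH:6]=[C:3]1Br>>CO[C:9](=O)[C@H:5]1[C:8](C)=[C:3](Br)[CH:6]=[CH:7]1` gathers three groups other than hydrogen on one carbon ring: an ester group, a methyl group and a bromine atom. As drawn, from left to right, this step is a [1,5]-sigmatropic shift of an acyl group around a cyclopentadiene ring.

The reactant is a ring of five carbons, with its two double bonds joined through a single bond and one saturated ring atom closing the circle. That saturated atom is C8. It is a quaternary stereocentre with four carbon neighbours: the methyl carbon, the ester carbon C9, and the ring atoms C5 and C3. The bromine atom stands on C3, directly beside C8, and C3 is double-bonded to C6. On the other side of C8 stands C5, which bears one hydrogen and is double-bonded to C7. C6 and C7 each bear one hydrogen and are joined to each other by the central single bond of the diene. The carbon that gives up the ester group thus carries a methyl group and stands next to the bromine-bearing carbon; the carbon that takes it up carries a hydrogen and stands next to C7.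

In this step the ester group moves as a unit from C8 to the neighbouring ring atom C5. C9-C5 forms and C9-C8 breaks, and the ester group itself, with its carbonyl oxygen and its methoxy oxygen on C9, is drawn unchanged on both sides. Around the ring the double bonds move with it: C8-C3 rises to a double bond and C7-C6 rises to a double bond, whereas C5-C7 drops to a single bond and C6-C3 drops to a single bond. The methyl group stays on C8, the bromine atom on C3 and the hydrogen on C5. The ring itself keeps its five atoms, and no bond between two ring atoms forms or breaks. In the product the saturated ring atom is C5, a stereocentre bearing the hydrogen, the ester carbon C9 and the ring atoms C8 and C7. The methyl group and the bromine atom now stand on the two ends of one double bond, C8-C3.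

At B3LYP-D3(BJ)/def2-SVP in the gas phase: electronic energies, counted from the minimum at the reactant end of the path; a bond's progress is the share made of its change in Wiberg bond order between the path's two ends. The barrier comes to 27.7 kcal/mol, the reaction energy to -3.7 kcal/mol. The saddle point has C9-C5 at 1.88 Å (bond order 0.44) and C9-C8 at 1.88 Å (bond order 0.44). The 97 steps of its class, computed alike, have a median of 50% for how far the two forming and breaking bonds have come at the saddle point, and eight of ten lie between 48% and 52%; here it is 49% on the mean: this step lies at the lower edge of that span, within a point of its end. Cut in two at their median reaction energy, -1.7 kcal/mol, these steps stand so: the half with the lower reaction energies has its saddle points at a median of 49%, the other half at 50%: within a point of each other: in this class the two halves do not part; this step is of the half with the lower reaction energies. Taken class by class, 116 classes computed alike: the classes' saddle points lie at a median of 27% in the third with the most downhill median reaction energies (-107.7 kcal/mol to -31.9 kcal/mol), 40% in the middle third, 51% in the third at the uphill end (-6.0 kcal/mol to +37.8 kcal/mol); this step's class, at -1.7 kcal/mol, belongs to the last third; for related steps textbooks know this direction, the more downhill the earlier the saddle point, as the Hammond postulate. On a next step of this step's class allow for 2 points to either side of the class's median: eight of ten or more of its steps lie within that.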